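How high is the barrier of this step at six levels of theory, and what shift does each level bring against the level at which the geometries were optimised?

The ring of atoms in which the bonds change can be traced in the reaction as drawn: `COC[N:8]=[N+:3]=[N-:7].C[C:9](C)=[CH:1]C(=O)C(F)(F)F>>COC[N:8]1[N:3]=[N:7][C@H:1](C(=O)C(F)(F)F)[C:9]1(C)C`. At the saddle point, N8, N3, N7, C1 and C9 form a ring of five atoms. The step drawn here, read from left to right, is a 1,3-dipolar cycloaddition of an azide to an alkene.

N8 is the azide nitrogen that bears the methoxymethyl group, and N7 is the terminal nitrogen. C9 carries two methyl groups, while C1 carries a hydrogen and a carbonyl group with a trifluoromethyl group on its carbon. Two bonds form, N8-C9 and N7-C1. N8-N3 drops to a single bond, and C9-C1 drops to a single bond. The transition state is s-cis: the non-reacting carbonyl group on C1 has its oxygen on the same side of its bond to C1 as the double bond C9-C1.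

The saddle point and the minima on both sides were optimised at B3LYP-D3(BJ)/def2-SVP, and every other level here is a single point on those geometries. How high is the barrier at the level of the geometries? What does each other level give for the barrier and for the reaction energy?

Unless something else is named, barriers are counted from the complex of the two partners and given in electronic energy, in the gas phase, at B3LYP-D3(BJ)/def2-SVP. The calculation gives the step a 19.4 kcal/mol barrier above the complex of the two partners, in electronic energy at B3LYP-D3(BJ)/def2-SVP in the gas phase. For the two ends of the path it arrives at a reaction energy of -13.3 kcal/mol between the minima at the two ends of the path, in electronic energy at B3LYP-D3(BJ)/def2-SVP in the gas phase.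

The next single point keeps the functional's name and the dispersion term and changes the basis set. The step then has an 18.9 kcal/mol barrier above the complex of the two partners, in electronic energy at B3LYP-D3(BJ)/6-31G(d)//B3LYP-D3(BJ)/def2-SVP in the gas phase, with a reaction energy of -14.1 kcal/mol between the minima at the two ends of the path, in electronic energy at B3LYP-D3(BJ)/6-31G(d)//B3LYP-D3(BJ)/def2-SVP in the gas phase. In electronic energy in the gas phase, the change from B3LYP-D3(BJ)/def2-SVP to B3LYP-D3(BJ)/6-31G(d)//B3LYP-D3(BJ)/def2-SVP moves the barrier, counted from the complex of the two partners, by 0.5 kcal/mol: the two values count as about the same.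

Two further single points use that same basis set. The first of them returns a 21.9 kcal/mol barrier above the complex of the two partners, in electronic energy at B3LYP/6-31G(d)//B3LYP-D3(BJ)/def2-SVP in the gas phase, with a reaction energy of -11.1 kcal/mol between the minima at the two ends of the path, in electronic energy at B3LYP/6-31G(d)//B3LYP-D3(BJ)/def2-SVP in the gas phase. In electronic energy in the gas phase, the change from B3LYP-D3(BJ)/def2-SVP to B3LYP/6-31G(d)//B3LYP-D3(BJ)/def2-SVP raises the barrier, counted from the complex of the two partners, by 2.5 kcal/mol. The second comes to a 21.2 kcal/mol barrier above the complex of the two partners, in electronic energy at M06-2X/6-31G(d)//B3LYP-D3(BJ)/def2-SVP in the gas phase, with a reaction energy of -22.3 kcal/mol between the minima at the two ends of the path, in electronic energy at M06-2X/6-31G(d)//B3LYP-D3(BJ)/def2-SVP in the gas phase. In electronic energy in the gas phase, the change from B3LYP-D3(BJ)/def2-SVP to M06-2X/6-31G(d)//B3LYP-D3(BJ)/def2-SVP raises the barrier, counted from the complex of the two partners, by 1.8 kcal/mol.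

Back on the basis set of the geometries, a different functional yields an 18.4 kcal/mol barrier above the complex of the two partners, in electronic energy at PBE0-D3(BJ)/def2-SVP//B3LYP-D3(BJ)/def2-SVP in the gas phase, with a reaction energy of -21.4 kcal/mol between the minima at the two ends of the path, in electronic energy at PBE0-D3(BJ)/def2-SVP//B3LYP-D3(BJ)/def2-SVP in the gas phase.

The remaining single point brings in another functional and another basis set, and it arrives at a 22.5 kcal/mol barrier above the complex of the two partners, in electronic energy at ωB97X-D/6-311+G(d,p)//B3LYP-D3(BJ)/def2-SVP in the gas phase, with a reaction energy of -19.4 kcal/mol between the minima at the two ends of the path, in electronic energy at ωB97X-D/6-311+G(d,p)//B3LYP-D3(BJ)/def2-SVP in the gas phase. In electronic energy in the gas phase, the change from B3LYP-D3(BJ)/def2-SVP to ωB97X-D/6-311+G(d,p)//B3LYP-D3(BJ)/def2-SVP raises the barrier, counted from the complex of the two partners, by 3.1 kcal/mol.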